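Which groups sit on the reacting atoms of `Cl[C:4]#[N+:7][O-:9].CN(C)[C:5]#[N:3]>>CN(C)[c:5]1[o:9][n:7][c:4](Cl)[n:3]1`? A chlorine sits on C4 of `[O-:9][N+:7]#[C:4]Cl`, and a dimethylamino group sits on C5 of `CN(C)[C:5]#[N:3]`. The other reacting atoms, N7, O9 and N3, are bare of substituents.

The step drawn here, read from left to right, is a 1,3-dipolar cycloaddition of a nitrile oxide to a nitrile.

What does each partner bring? The nitrile oxide is a chain of three reacting atoms, with C4 at one end and O9 at the other. C4 and N7 share a triple bond, and N7 and O9 share a single bond. N7 carries a formal positive charge and O9 a formal negative one. In the nitrile, C5 and N3 share a triple bond. N3 is the terminal atom of the cyano group, and C5 is the atom joined to the amine nitrogen, which carries two methyl groups.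

Which atoms meet? The two ends of the chain go to the two ends of the cyano group. C4 meets N3, and O9 meets C5. Two bonds form, C4-N3 and O9-C5.

What becomes of the bonds already present? C4-N7 and N3-C5, each triple in the reactants, are drawn as double bonds of the ring in the product. N7-O9 is drawn single on both sides of the arrow.

How are the reacting atoms arranged at the saddle point? C4, N7, O9, C5 and N3 form a ring of five atoms there.

What is new in `CN(C)[c:5]1[n:3][c:4](Cl)[n:7][o:9]1`? It is a neutral five-membered ring with formal charges on none of its atoms, and C4 and C5 each now bear two ring neighbours beside the chlorine and the dimethylamino group.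

Both barriers count from the separated molecules, at B3LYP-D3(BJ)/def2-SVP in the gas phase, with geometries and harmonic frequencies of that level; in this class two molecules meet at the saddle point.

Added here is the change in zero-point energy, the energy that a molecule's vibrations keep even at absolute zero.

5.4 kcal/mol in electronic energy, 6.2 kcal/mol with zero-point energy: a correction of +0.8 kcal/mol.

Over 56 counted reactions of the class: a median of +0.7 kcal/mol, +0.4 kcal/mol to +1.2 kcal/mol for four in five.

Among these reactions a correction of +0.7 kcal/mol brought the electronic barrier to the one with zero-point energy, within a margin of 0.5 kcal/mol, in at least four cases in five.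

5.4 kcal/mol plus 0.7 kcal/mol makes 6.1 kcal/mol; computed: 6.2 kcal/mol; the gap, 0.1 kcal/mol, lies inside the margin.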